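I read the drawing: `N#C[C:2]1=[C:1](C(F)(F)F)[C@@H:4]2O[C@H:6]1[CH:7]=[CH:8]2`. C1 carries the trifluoromethyl group. C2 carries the cyano group. C1 and C2 share the double bond of one bridge. C7 and C8 share the double bond of the other bridge, and each of them holds hydrogen alone. C4 and C6 are the bridgeheads, and one oxygen links them. C4 is bonded to C1 and C8. C6 is bonded to C2 and C7. So each bridgehead touches both bridges, and I count two ways to open this cage.

One way is `N#C[C:2]1=[C:1](C(F)(F)F)[C@@H:4]2O[C@H:6]1[CH:7]=[CH:8]2>>N#C[c:2]1[c:1](C(F)(F)F)[cH:4]o[cH:6]1.[CH:8]#[CH:7]`. Here C4-C8 and C6-C7 break. The bare bridge leaves as `C#C`, and `N#Cc1cocc1C(F)(F)F` remains, with both groups on its ring. The other way is `N#C[C:2]1=[C:1](C(F)(F)F)[C@H:4]2O[C@@H:6]1[CH:7]=[CH:8]2>>N#C[C:2]#[C:1]C(F)(F)F.o1[cH:4][cH:8][cH:7][cH:6]1`. Its reactant is drawn as the mirror image of the one above, but either enantiomer can take either path. Here C4-C1 and C6-C2 break. The substituted bridge leaves as `N#CC#CC(F)(F)F`, and `c1ccoc1` remains, carrying hydrogen alone. Each way leaves a five-membered ring with one oxygen.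

What would a forecaster make of this fork, with the structures alone? The forecaster reasoned that a furan would form on both paths and could not tell them apart. The forecaster thought that the cyano and trifluoromethyl groups would stabilize electron density on a departing alkyne-like fragment. It reasoned that the bare bridge would get no such help, since those groups would sit on the ring that stays. The forecaster expected that the path losing the substituted bridge would have the clearly lower barrier. The forecaster guessed a definite size for the gap to the acetylene path.

Energies are given in electronic energy at ωB97M-V/def2-TZVP//B3LYP-D3(BJ)/def2-SVP in the gas phase, unless something else is named, and a barrier is counted from the reactant at its lowest located minimum. On the order of the two barriers, the blind forecast that the loss of more substituted bridge path would have the lower barrier holds: the barrier in electronic energy above the reactant at its lowest located minimum at ωB97M-V/def2-TZVP//B3LYP-D3(BJ)/def2-SVP in the gas phase on the loss of more substituted bridge path, 38.7 kcal/mol, is lower than that on the loss of less substituted bridge path, 42.3 kcal/mol. The blind forecast of 6.0 kcal/mol for the gap by which the loss of more substituted bridge path would lie below the other, both barriers taken in electronic energy above the reactant at its lowest located minimum at ωB97M-V/def2-TZVP//B3LYP-D3(BJ)/def2-SVP in the gas phase, came out 2.4 kcal/mol too large.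

Now I follow each path to its transition state. The bond orders are of Wiberg's kind, in the IAO basis and the charges are IAO charges, at B3LYP-D3(BJ)/def2-SVP. I take the bare bridge. Its transition state, as computed, has lengths of 2.19 Å for C4-C8 and 2.11 Å for C6-C7 at the transition state of the loss of less substituted bridge path. On the two carbons of the leaving bridge I find -0.20 e on C7 and -0.20 e on C8. Where on the path does this structure lie? The transition state of the loss of less substituted bridge path is central.

I turn to the substituted bridge. The optimised structure there has lengths of 1.92 Å for C4-C1 and 2.49 Å for C6-C2 at the transition state of the loss of more substituted bridge path. On its two leaving carbons sit -0.09 e on C2 and -0.07 e on C1. How do the two breaking bonds stand against each other? At the transition state of the loss of more substituted bridge path, C4-C1 is less advanced than C6-C2. And the place on the path? The transition state of the loss of more substituted bridge path is late.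

I commit to the comparison now. The loss of more substituted bridge path is favoured over the loss of less substituted bridge path, of the paths computed. In numbers, the barrier in electronic energy above the reactant at its lowest located minimum at ωB97M-V/def2-TZVP//B3LYP-D3(BJ)/def2-SVP in the gas phase of the loss of more substituted bridge path lies 3.6 kcal/mol below that of the loss of less substituted bridge path.

What about the bridgeheads, shared by both paths? The two paths are about the same in the charge on C4 and the charge on C6, all at the transition state.

Next I weigh the separated products of each path. The reaction energy in electronic energy between the separate, relaxed molecules of the two sides at ωB97M-V/def2-TZVP//B3LYP-D3(BJ)/def2-SVP in the gas phase on the loss of more substituted bridge path, 24.7 kcal/mol, is higher than that on the loss of less substituted bridge path, 16.6 kcal/mol.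

Two more barriers remain, those from the method behind the geometries. The barrier in electronic energy above the reactant at its lowest located minimum at B3LYP-D3(BJ)/def2-SVP in the gas phase on the loss of more substituted bridge path, 29.7 kcal/mol, is lower than that on the loss of less substituted bridge path, 37.8 kcal/mol.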